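`C[N:2]([SiH3:5])[CH:6]=[O:9]>>C/[N:2]=[CH:6]/[O:9][SiH3:5]`

`C[N:2]([SiH3:5])[C:6](c1ccc(F)cc1)=[O:9]>>C/[N:2]=[C:6](\c1ccc(F)cc1)[O:9][SiH3:5]`

Read from left to right, both reactions drawn here are of one class: each is a 1,3-shift of a silyl group from nitrogen to oxygen.

The single change between the two structures stands on C6: in the hydrogen member this carbon carries a hydrogen atom, in the 4-fluorophenyl member a phenyl ring with fluorine on the ring carbon opposite its link to C6. All else is drawn alike. Each reactant is an amide: C6 is the carbonyl carbon, double-bonded to O9 and single-bonded to N2, and N2 carries a methyl group and a silyl group whose silicon is Si5. The hydrogen member starts from a formamide, the 4-fluorophenyl member from a benzamide. In both members Si5-O9 forms and Si5-N2 breaks in the same step, while N2-C6 rises to a double bond and C6-O9 drops to a single bond. The varied group is attached to C6, and C6 is bonded to both N2 and O9, the atoms that lose and gain Si5. The group therefore stands next to the atoms of the bonds that form and break, and C6 itself keeps the same three neighbours. The fluorine lies further off, across the ring. Each product is a silyl imidate: the methyl group stays on N2, the silyl group now sits on O9, and C6 retains its hydrogen atom or its ring.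

Which barrier is the lower is said only for gaps over 1.0 kcal/mol; every barrier below is computed at B3LYP-D3(BJ)/def2-SVP in the gas phase; for either member a barrier is the height above the reactant at its lowest located minimum; no structure is optimised anew for the other kind of energy: geometries and harmonic frequencies are those of B3LYP-D3(BJ)/def2-SVP; a zero-point-corrected energy holds the electronic energy and the zero-point energy of the harmonic vibrations.

The hydrogen member comes to a barrier of 16.5 kcal/mol in electronic energy, the 4-fluorophenyl member to one of 11.5 kcal/mol; between the two lies a gap of 5.0 kcal/mol, the 4-fluorophenyl member being the lower.

In the zero-point-corrected energy one finds a barrier of 16.2 kcal/mol for the hydrogen member and of 11.1 kcal/mol for the 4-fluorophenyl member, a gap of 5.1 kcal/mol with the 4-fluorophenyl member as the lower.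

Going from electronic energy to the zero-point-corrected energy, the barrier of the hydrogen member moves by -0.3 kcal/mol, that of the 4-fluorophenyl member by -0.4 kcal/mol; the 4-fluorophenyl member's barrier less the hydrogen member's makes a gap of -5.0 kcal/mol before the change and of -5.1 kcal/mol after, a move of 0.1 kcal/mol.

Across 244 counted pairs of 171 reactions in this class, the median size of a barrier's move is 0.5 kcal/mol, that of a gap's move 0.2 kcal/mol; 0.3 kcal/mol or less holds for eight of ten gaps; 162 of the pairs have a gap that is called in electronic energy: in the zero-point-corrected energy the order is kept in 151 of these, turned round in none and too close to call in 11; the count holds this pair too.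

For a further pair of this class, carry the gap over from electronic energy to the zero-point-corrected energy unchanged and allow 0.3 kcal/mol, which covers eight cases of ten; a barrier by itself moves by 0.5 kcal/mol in the median, at least twice as far as a gap (0.2 kcal/mol); what is counted is how the change of the kind of energy carries through a pair, not the error of the harmonic treatment.

Here the gap moves by 0.1 kcal/mol and so lies within the 0.3 kcal/mol that eight of ten keep; the pair's order holds: the 4-fluorophenyl member has the lower barrier in electronic energy and in the zero-point-corrected energy.

How often such an estimate holds was counted on some computed cases of the class; for further cases it may hold less often.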